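The forecaster could see the structures, the bonds that change, the level, the medium and the question. It could see no number of the calculation. I start from the same window and keep to it for now. Here is the reaction: `C=C[N:2]=[N+:4]=[N-:5].Clc1ccc([C:9]#[CH:6])cc1>>C=C[n:2]1[n:4][n:5][cH:6][c:9]1-c1ccc(Cl)cc1`. The step drawn here, read from left to right, is a 1,3-dipolar cycloaddition of an azide to an alkyne. Partner A is `C=C[N:2]=[N+:4]=[N-:5]`, which bears N2, N4 and N5, and partner B is `[CH:6]#[C:9]c1ccc(Cl)cc1`, which bears C6 and C9.

I read the atoms off the drawing. N2 carries the vinyl group. N4 sits in the middle of the azide chain. N5 is the open end of that chain. C9 carries the chlorophenyl group. C6 is the alkyne end with the hydrogen on it. Two bonds form: N2-C9 and N5-C6. The product holds a five-membered ring of three nitrogens and two carbons. The vinyl group stays on its nitrogen, and the chlorophenyl group stays on its carbon. That much is plain drawing, and I commit to it.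

Now the forecast, one step at a time. The forecaster mistook N5 for the more nucleophilic end of the azide, which is in fact the substituted nitrogen, N2. It reasoned that the chlorophenyl group would polarize the triple bond and leave C6 the more electrophilic carbon. The forecaster judged N2 and C9 to be the two more substituted atoms. The forecaster concluded that N5-C6 should be the shorter forming bond and N2-C9 the longer. It guessed a length for each.

The barrier came from another line of thought. The forecaster reasoned that this step would be sluggish without a catalyst. It argued that the azide would lose its conjugation on the way up. It argued that the straight azide and the straight alkyne would both have to bend toward the ring. A figure for the barrier above the complex of the two partners should come from that cost. The forecaster expected a strongly exothermic ring closure and a central transition state.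

I fix those in mind and open the calculation. The path runs in one stage. Geometry comes before energy for me, so I go to the saddle point with a ruler. The optimised structure has N2-C9 at 2.27 Å at the transition state. The forecast of 2.25 Å for N2-C9 is 0.02 Å shorter than the calculated value and counts as a hit. The second new contact sits at N5-C6 at 2.09 Å. The forecast of 2.15 Å for N5-C6 is 0.06 Å longer than the calculated value and counts as a hit. For scale I look at the finished ring, which has N2-C9 at 1.38 Å at the product end of the path and N5-C6 at 1.36 Å.

A ruler gives distance and leaves the question of bonding open. That question needs its own measure. Bond orders are Wiberg bond orders in the IAO basis and charges are IAO charges, at B3LYP-D3(BJ)/def2-SVP. The two forming bonds carry an N2-C9 bond order of 0.23 at the transition state and an N5-C6 bond order of 0.34. Inside the partners I find an N4-N5 bond order of 2.11 and a C9-C6 bond order of 2.48. Now I ask how far each new bond has come. Measured along the path, N2-C9 has made 19% of its change in bond order, and N5-C6 has made 25% of its change in bond order. On average the two forming bonds stand at 22% of their change in bond order. The blind forecast that the transition state would be central does not hold: the transition state is early.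

The energetics remain, and I take them in order. Energies are given in electronic energy at ωB97M-V/def2-TZVP//B3LYP-D3(BJ)/def2-SVP in the gas phase and a barrier is counted from the complex of the two partners, unless something else is named. For the frontier orbitals I write the HOMO of partner A at -6.6 eV at B3LYP-D3(BJ)/def2-SVP and the LUMO of partner A at -1.1 eV at B3LYP-D3(BJ)/def2-SVP. Beside them I write the HOMO of partner B at -6.5 eV at B3LYP-D3(BJ)/def2-SVP and the LUMO of partner B at -1.3 eV at B3LYP-D3(BJ)/def2-SVP. The gap from the HOMO of partner A to the LUMO of partner B at B3LYP-D3(BJ)/def2-SVP, 5.3 eV, and the gap from the HOMO of partner B to the LUMO of partner A at B3LYP-D3(BJ)/def2-SVP, 5.4 eV, are about the same. For the whole step I note a -66.1 kcal/mol reaction energy between the minima at the two ends of the path, in electronic energy at ωB97M-V/def2-TZVP//B3LYP-D3(BJ)/def2-SVP in the gas phase, and I set that aside.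

Then the price of bending. The bill opens with an electronic distortion energy of partner A of 19.1 kcal/mol at B3LYP-D3(BJ)/def2-SVP in the gas phase. Its second line is an electronic distortion energy of partner B of 7.9 kcal/mol at B3LYP-D3(BJ)/def2-SVP in the gas phase. Against those two stands an electronic interaction energy of -13.5 kcal/mol between the two distorted partners at the transition state at B3LYP-D3(BJ)/def2-SVP in the gas phase. The 19.1 kcal/mol of electronic energy to distort partner A, the 7.9 kcal/mol of electronic energy to distort partner B and the electronic interaction energy of -13.5 kcal/mol between them add up to the barrier of 13.5 kcal/mol in electronic energy above the separated molecules at B3LYP-D3(BJ)/def2-SVP in the gas phase. I have one height left to write down. It comes out as a barrier of 24.5 kcal/mol above the complex of the two partners, in electronic energy at ωB97M-V/def2-TZVP//B3LYP-D3(BJ)/def2-SVP in the gas phase. The blind forecast of 26.5 kcal/mol for the barrier in electronic energy above the complex of the two partners at ωB97M-V/def2-TZVP//B3LYP-D3(BJ)/def2-SVP in the gas phase lies 2.0 kcal/mol over the calculated value and counts as a hit.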